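The step to reason through is `C/[CH:8]=[CH:6]/[CH:2]=[CH2:4].c1coc([CH:7]=[O:9])n1>>C[C@H:8]1[CH:6]=[CH:2][CH2:4][C@@H:7](c2ncco2)[O:9]1`. On seeing these structures the forecaster thought that the oxazole ring would pull electron density out of the carbonyl and leave C7 as the electrophilic end. As drawn, from left to right, this step is a hetero-Diels-Alder reaction of a diene with a heterodienophile. Partner A is `[CH2:4]=[CH:2]/[CH:6]=[CH:8]/C`, which bears C2, C4, C6 and C8, and partner B is `[O:9]=[CH:7]c1ncco1`, which bears C7 and O9.

C4 is the methylene end of the diene chain, C8 is the end that bears the methyl group, and O9 is the oxygen on the aldehyde carbon C7. C4-C7 and C8-O9 are the two bonds that form, so a ring of six atoms closes with O9 as one of its members. In the same step C2-C6 rises to a double bond, and C4-C2, C6-C8 and C7-O9 each drop to a single bond.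

The forecaster reasoned that the methyl group on C8 would raise the electron density at the remote end C4. The forecaster pictured an electron-poor carbonyl meeting an enriched diene. It reasoned that electrons would flow from C4 toward C7 with the oxygen end lagging. The forecaster judged oxygen a poor partner for a new bond to the methyl-bearing C8. It argued that positive charge would build at the carbonyl carbon. The forecaster expected C4-C7 to be the shorter gap at the transition state and C8-O9 to stay much the longer one. The forecaster judged the carbonyl a reluctant partner even with the oxazole ring attached. It expected a step that would not be fast in the gas phase. It also expected the barrier to sit somewhat beneath that of an unactivated aldehyde. The forecaster concluded that the transition state would sit early since one bond would be barely begun and the other would be unfinished.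

The optimised saddle point has a single imaginary frequency of 516i cm-1, its reacting atoms form a ring of six atoms, and its shape is endo. At the carbon-carbon end of that ring the structure has a C4-C7 distance of 2.05 Å at the transition state. The forecast of 2.05 Å for C4-C7 turned out exactly right, which counts as a hit. The carbon-oxygen end comes next, with a C8-O9 distance of 2.01 Å. The forecast of 2.45 Å for C8-O9 turned out 0.44 Å too long. For comparison, the path ends with a C4-C7 distance of 1.53 Å at the product end of the path and a C8-O9 distance of 1.43 Å.

Then the height of the step. Unless something else is named, barriers are counted from the separated molecules and given in electronic energy, in the gas phase, at ωB97M-V/def2-TZVP//B3LYP-D3(BJ)/def2-SVP. Reaching the saddle point costs each partner some deformation, and the electronic distortion energy of partner A at B3LYP-D3(BJ)/def2-SVP in the gas phase, 27.0 kcal/mol, is larger than that of partner B, 12.8 kcal/mol. The 27.0 kcal/mol of electronic energy to distort partner A, the 12.8 kcal/mol of electronic energy to distort partner B and the electronic interaction energy of -24.6 kcal/mol between them add up to the barrier of 15.2 kcal/mol in electronic energy above the separated molecules at B3LYP-D3(BJ)/def2-SVP in the gas phase. The convention just named gives a barrier of 19.2 kcal/mol in electronic energy above the separated molecules at ωB97M-V/def2-TZVP//B3LYP-D3(BJ)/def2-SVP in the gas phase. The blind forecast of 27.0 kcal/mol for the barrier in electronic energy above the separated molecules at ωB97M-V/def2-TZVP//B3LYP-D3(BJ)/def2-SVP in the gas phase turned out 7.8 kcal/mol too high. For the whole step the calculation has a reaction energy of -29.5 kcal/mol in electronic energy between the separate, relaxed molecules of the two sides at ωB97M-V/def2-TZVP//B3LYP-D3(BJ)/def2-SVP in the gas phase.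

Which pair of frontier orbitals stands nearer in energy? The gap from the HOMO of partner A to the LUMO of partner B at B3LYP-D3(BJ)/def2-SVP, 3.9 eV, is smaller than the gap from the HOMO of partner B to the LUMO of partner A at B3LYP-D3(BJ)/def2-SVP, 6.8 eV. For the electron counts and bond strengths that remain, the bond orders are of Wiberg's kind, in the IAO basis and the charges are IAO charges, at B3LYP-D3(BJ)/def2-SVP. Partner A has given up 0.27 e of charge at the transition state, and partner B has taken up 0.27 e of charge at the transition state. The two new bonds stand at a C4-C7 bond order of 0.46 at the transition state and a C8-O9 bond order of 0.36. Within the chain of partner A the computed structure has a C2-C6 bond order of 1.45, a C4-C2 bond order of 1.39 and a C6-C8 bond order of 1.41, and the carbonyl of partner B has a C7-O9 bond order of 1.41.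

How far along the path does this point lie? C4-C7 has made 47% of its change in bond order, and C8-O9 has made 38% of its change in bond order. The two forming bonds have made 42% of their change in bond order on average, with a synchronicity of 0.89 at the transition state. Along the path the bonds change in one stage. The blind forecast that the transition state would be early does not hold: this is a central transition state.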